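Groups at the reacting atoms, straight off the drawing: `CC[C:5]#[N+:4][N-:7]C.C1[CH:8]=[CH:6]1>>CC[C:5]1=[N:4][N:7](C)[C@H:6]2C[C@@H:8]12`. On the left stands the nitrile imine `CC[C:5]#[N+:4][N-:7]C`, whose reacting chain runs C5, N4, N7. C5 carries an ethyl group and is triple-bonded to N4, which has the formal plus charge. N7 has the formal minus charge and carries a methyl group. N4 has no group of its own, just its two neighbours in the chain. The partner is cyclopropene, `[CH:6]1=[CH:8]C1`: a three-membered ring of C6, C8 and a methylene carbon, with C8-C6 drawn as the double bond. C6 and C8 each carry one hydrogen, and each is bonded to that methylene carbon, the one group next to both of them. So the ends of the chain are set apart as drawn: an ethyl group on the carbon end C5, a methyl group on the nitrogen end N7.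

As drawn, from left to right, this step is a 1,3-dipolar cycloaddition of a nitrile imine to an alkene.

Now the bonds, atom by atom. Two bonds form. C5-C8 joins the ethyl-bearing carbon to one ring carbon of the cyclopropene, and N7-C6 joins the methyl-bearing nitrogen to the other. C8-C6 drops to a single bond and stays in the molecule. C5-N4 goes from the triple bond on the left of the arrow to a double bond on the right. N4-N7 is drawn as a single bond on both sides of the arrow. Nothing breaks as drawn, and the formal charges on N4 and N7 are gone on the right.

The product is `CC[C:5]1=[N:4][N:7](C)[C@H:6]2C[C@@H:8]12`. It holds a five-membered ring of C5, N4, N7, C6 and C8, and the three-membered ring is still there, sharing the edge C6-C8 with it. Checking each atom for my own later use: C5 now has the ethyl group, C8 and the double bond to N4. N7 has N4, C6 and the methyl group. C6 and C8 each keep their hydrogen and the methylene carbon, and both are drawn as stereocentres. At the saddle point the reacting atoms form a ring of five atoms: C5, N4, N7, C6 and C8.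

Counted from the complex of the two partners, the energies are electronic, at B3LYP-D3(BJ)/def2-SVP in the gas phase; how far a bond has come is measured by the share made of its change in Wiberg bond order from end to end of the path. 2.9 kcal/mol is the barrier, -87.3 kcal/mol the reaction energy. The saddle point has C5-C8 at 2.45 Å (bond order 0.18) and N7-C6 at 2.51 Å (bond order 0.16). There the two forming bonds have come 15% of their way on the mean; in its class, 273 steps computed alike, the median is 23% and eight of ten lie between 19% and 26%: this step lies under the lower end of that span. Halved at the median of their reaction energies, -56.0 kcal/mol, these steps show a median of 22% at the saddle points of the more downhill half and of 25% in the other half: in this class the bonds have come less far at the saddle points of the more downhill steps; this step is of the more downhill half. From class to class: of the 87 classes computed alike, the third whose median reaction energies are the most downhill (-107.9 kcal/mol to -31.5 kcal/mol) has its classes' saddle points at a median of 27%, the middle third 39%, the third at the uphill end (-9.5 kcal/mol to +39.7 kcal/mol) 51%; this step's class, at -56.0 kcal/mol, is of the first third; for related steps textbooks know this direction, the more downhill the earlier the saddle point, as the Hammond postulate. Eight of ten or more of the steps of this step's class keep within 4 points of its median; allow for as much on a next step of the class; less far the more downhill that next step is.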